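The forecaster saw the structures, the bonds that change and what was asked, and it saw no number of the calculation. The reaction as drawn is `c1(Nc2c3cc(ccc3ncn2)NC(=S)N[c:7]2ccc(Br)[cH:3][cH:9]2)cccc(c1)OC.[CH3:5]>>[C@H:9]1([CH:3]=C(C=C[C:7]1NC(Nc1cc2c(ncnc2Nc2cccc(c2)OC)cc1)=S)Br)[CH3:5]`. The step is an attack of a small carbon radical at a ring carbon of a six-membered aromatic ring. The methyl radical brings C5. The substrate brings the ring carbon C9, which stands between C3 and C7, the ring carbon that bears a nitrogen. The bromine sits on the ring carbon next to C3. C9-C5 forms, while C7-C9 and C9-C3 each drop to a single bond. In the product C9 bears a hydrogen and the methyl group, and the unpaired electron is drawn on C7.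

The forecaster reasoned that the lost ring stabilisation would leave a real barrier even in a step that releases energy. It reasoned that polar effects should be small, so the barrier should lie close to that for addition to an unsubstituted benzene ring. The forecaster thought the unpaired electron would be shared among C7, C3 and the carbon para to C9. It expected modest stabilisation from the nitrogen on C7, but the thiocarbonyl group should compete for that lone pair. Bromine should play no direct part. Attraction between the methyl radical and so large a molecule should also help. The forecaster expected a slight lowering relative to benzene from these effects. It reasoned that a step releasing energy should have an early transition state, with the forming C9-C5 bond long and well beyond a normal single bond.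

Both energies and geometries were taken from OrbMol v2 (a neural network potential). Counting starts at the separated molecules, in gas-phase electronic energy.

The energy balance of the step is a reaction energy that comes to -19.6 kcal/mol between the separate, relaxed molecules of the two sides. The step has a barrier that comes to 7.1 kcal/mol. The blind guess of 7.0 kcal/mol for the barrier came out 0.1 kcal/mol too low. A single starting conformer lies behind the barrier.

Next comes the geometry around C9. One ring bond shows C7-C9 measuring 1.39 Å at the path's reactant end, a C7-C9 distance of 1.42 Å in the transition structure and a C7-C9 distance of 1.50 Å at the product end of the path. The other ring bond shows C9-C3 at 1.39 Å at the path's start, a C9-C3 distance of 1.41 Å at the saddle point and a C9-C3 distance of 1.50 Å at the path's product end. The new bond has C9-C5 measuring 1.54 Å at the product end and a C9-C5 distance of 2.20 Å in the transition state. The forecast of 2.30 Å for C9-C5 turned out 0.10 Å too long. The potential was fitted to ωB97M-V/def2-TZVPD. A fit to DFT on like steps raised the energy of the separated reactants by four tenths of a kcal/mol.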